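I look at what the forecaster saw before any number: `Nc1[n:7][n:4][n:3](O)[c:1]1N` going to `[N-]=[N+]=C(N)/C(N)=N/O`. The forecaster thought of a ring opening in which nothing new is joined. I keep that thought and go through its steps one by one.

What do the drawings say? The reactant is a ring of five atoms. N3 carries the hydroxyl group. N3 is bonded to N4 on one side and to C1 on the other. N4 is bonded to N7. C1 carries an amino group, and the other ring carbon carries the second one. In the product the ring is open. N3-N4 breaks. N3-C1 rises to a double bond. N7 and N4 end as a diazo unit on the carbon next to C1. With labels the step is `Nc1[n:7][n:4][n:3](O)[c:1]1N>>NC(=[N+:7]=[N-:4])/[C:1](N)=[N:3]/O`.

Now the forecaster's weighing. The forecaster reasoned that opening the ring costs its delocalization energy, and that this cost alone would keep the barrier from being small. It reasoned that the hydroxyl group would make N3 ready to leave the nitrogen chain and settle as an oxime nitrogen. The amino group on C1 was expected to support the growing double bond to N3. The other amino group was expected to feed the emerging diazo unit. The forecaster judged that these helpers would take something off the cost, and it guessed the barrier from that balance. For the geometry, the forecaster pictured a stretched N3-N4 bond at the saddle point. The guessed position of the transition state was central.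

I turn to the calculation and start with geometry. The reacting atoms form a ring of five atoms at the transition state. The ring bond to be given up begins with an N3-N4 distance of 1.31 Å at the reactant end of the path. At the saddle point the optimised structure has an N3-N4 distance of 1.99 Å at the transition state. On this length, the forecast of 1.95 Å for N3-N4 was 0.04 Å too short, which counts as a hit.

Next I need an energy, and a convention comes with it: energies are given in electronic energy at M06-2X/def2-TZVP//B3LYP-D3(BJ)/def2-SVP in the gas phase, unless something else is named, and a barrier is counted from the minimum at the reactant end of the path. The climb from the closed ring comes out as a 27.5 kcal/mol barrier in electronic energy above the minimum at the reactant end of the path at M06-2X/def2-TZVP//B3LYP-D3(BJ)/def2-SVP in the gas phase. The blind forecast of 27.0 kcal/mol for the barrier in electronic energy above the minimum at the reactant end of the path at M06-2X/def2-TZVP//B3LYP-D3(BJ)/def2-SVP in the gas phase was 0.5 kcal/mol too low, which counts as a hit.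

How far along is the saddle point? For that I need bond orders, and here the charges are IAO charges and the bond orders are of Wiberg's kind, in the IAO basis, at B3LYP-D3(BJ)/def2-SVP. The bond that opens keeps an N3-N4 bond order of 0.46 at the transition state. Beside it stand an N3-C1 bond order of 1.48 and an N4-N7 bond order of 2.04. Counted as progress, N3-N4 has made 67% of its change in bond order. As to where the saddle point lies on the path, the blind forecast that the transition state would be central does not hold: the transition state is late.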